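`CO[B:6](OC)[CH2:4]/[CH:5]=[CH:9]/Cl.FC(F)C[CH:7]=[O:3]`

When this chlorinated allyl boron compound meets the aldehyde, which bonds change, and how high is the barrier?

Let us start with what sits on the atoms that react. In the boron partner, B6 carries two methoxy groups and the methylene carbon C4. C4 is joined to C5, and C5 is double-bonded to C9, which bears a chlorine and a hydrogen. So boron stands at one end of a three-carbon unit and chlorine at the other. In the aldehyde, C7 is the carbonyl carbon, doubly bonded to the oxygen O3. C7 also bears a hydrogen and a chain: a methylene group leading to a carbon with two fluorines.

With these labels, the reaction is `CO[B:6](OC)[CH2:4]/[CH:5]=[CH:9]/Cl.FC(F)C[CH:7]=[O:3]>>CO[B:6](OC)[O:3][C@H:7](CC(F)F)[C@H:9](Cl)[CH:5]=[CH2:4]`.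

Now compare the two sides of the arrow. In the product, boron is bonded to O3 and no longer to C4. C7 is bonded to C9, so the new carbon-carbon bond is made at the chlorine-bearing end of the three-carbon unit, the end opposite boron. C4 and C5 now make up a terminal double bond. Two bonds form and one bond breaks, and three further bonds change order. C7 and C9 each end up with four different groups, so the product has two stereocentres next to each other. Trace the atoms B6, C4, C5, C9, C7, O3 and back to B6: at the saddle point the reacting atoms form a ring of six atoms, in the shape of a boat.

No structure was relaxed in a solvent: each number there rests on single points at the gas-phase geometries and is set against the gas phase; energies are electronic, at B3LYP-D3(BJ)/def2-SVP, the barrier counted from the complex of the two partners; 0.5 kcal/mol or less counts as about the same. For this boat saddle point the calculation finds a barrier of 14.7 kcal/mol in the gas phase. B6 keeps both of its methoxy groups on the two sides of the arrow. In the conductor-like model acetonitrile raises the barrier by 0.1 kcal/mol and toluene raises it by 0.1 kcal/mol: both count as about the same as in the gas phase. C9 keeps its chlorine in the product as drawn. In SMD acetonitrile raises the barrier by 0.2 kcal/mol and toluene raises it by 0.4 kcal/mol: both count as about the same as in the gas phase. The fluorine-bearing chain stays on C7 as drawn. For each solvent the two continuum models, the conductor-like one and SMD, give barriers within 0.5 kcal/mol of each other. The charges are IAO charges. The labelled atoms are, as drawn, the boron B6, the oxygen O3 and the carbons C4, C5, C7 and C9: C9-C7 forms, B6-O3 forms, C4-B6 breaks, C5-C4 rises to a double bond, C9-C5 drops to a single bond and O3-C7 drops to a single bond. The labelled atoms bear 0.24 e less charge, whatever its sign, at the transition state than at the reactant end of the path. In every 100 steps computed alike whose labelled atoms bear over 0.10 e less charge, signs aside, at the transition state, acetonitrile in the conductor-like model lowers the barrier in 31, raises it in 34 and leaves it about the same in 35: this step belongs to the 35 with about the same barrier; in SMD acetonitrile leaves this step's barrier about the same.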